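Student: how close can somebody come to the barrier and the geometry of this ring opening when only the drawn structures are at hand?

Begin with what the forecaster could see, and what not. It saw the two molecules, the product, the bonds that change, and what was asked. It saw no energy, no length and no charge of the calculation. To name the molecules: partner A is `O[C:8]1([OH:3])C[CH2:2]1`, which bears H3, C2, O3 and C8, and partner B is `[O:6]=[C:4](O)O`, which bears C4 and O6. The whole step is `O[C:4](O)=[O:6].O[C:8]1([OH:3])C[CH2:2]1>>O[C:4](O)([OH:6])[CH2:2]C[C:8](O)=[O:3]`. Partner A is a ring of three carbons with two hydroxyl groups on C8. Partner B has three oxygens on C4, and O6 is the doubly bonded one. On the way to `[O:3]=[C:8](O)C[CH2:2][C:4](O)(O)[OH:6]`, C2-C8 breaks and O3-H3 breaks, while C4-C2 forms and O6-H3 forms. The reacting atoms form a ring of six atoms at the transition state.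

Now the reasoning from the structures. The forecaster reasoned that opening the small ring would help the step along. It thought that the two hydroxyl groups on C8 would help as well, since C8 could become the carbon of a carboxylic acid. The forecaster argued that C4 would pay for this, because it should end saturated with three oxygens around it. It reasoned that partner B should be a poor target for the attacking C2, because its hydroxyl groups would feed into the carbonyl group. The barrier was therefore expected to lie above that of an ordinary ene reaction, and it should stay under that of a purely thermal opening of a plain ring of this size.

For the geometry, the forecaster thought that C2-C8 should be stretched but still intact, since C2 would have to reach an unwilling C4. The forecaster reasoned that the proton should be about midway, because O3 would turn more acidic and O6 more basic as the heavy atoms move. The forecaster concluded that the transition state would be neither early nor late.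

Turn now to the optimised saddle point, beginning with the ring bond. It starts from a C2-C8 distance of 1.49 Å at the reactant end of the path, and the saddle point shows a C2-C8 distance of 1.93 Å at the transition state. On this distance, the forecast of 2.10 Å for C2-C8 was 0.17 Å too long. The proton comes next. The hydroxyl bond begins with an O3-H3 distance of 0.98 Å at the reactant end of the path and stands at the saddle point with an O3-H3 distance of 1.28 Å at the transition state. The forecast of 1.15 Å for O3-H3 was 0.13 Å too short, which counts as a hit. On the other side of the six-atom ring the calculation finds an O6-H3 distance of 1.12 Å and a C4-C2 distance of 2.29 Å.

How far has each bond come? A word on definitions: charges are IAO charges and bond orders are Wiberg bond orders in the IAO basis, at B3LYP-D3(BJ)/def2-SVP. For the proton, O3-H3 has covered 63% of the way to its product bond order at the transition state, and O6-H3 has covered 63% of the way to its product bond order. Among the carbon bonds, C2-C8 has covered 53% of the way to its product bond order, and C4-C2 has covered 33% of the way to its product bond order. Over the whole set, on average the four forming and breaking bonds stand at 53% of their change in bond order. As to where the saddle point lies on the path, the blind forecast that the transition state would be central holds: the saddle point is central.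

The energies remain, and their convention is this: what follows is electronic energy at M06-2X/def2-TZVP on geometries from B3LYP-D3(BJ)/def2-SVP in the gas phase wherever nothing else is named, with each barrier counted from the complex of the two partners. Between the two ends, the computed path has a reaction energy of -15.6 kcal/mol in electronic energy between the minima at the two ends of the path at M06-2X/def2-TZVP//B3LYP-D3(BJ)/def2-SVP in the gas phase. The climb to the saddle point comes out as a barrier of 52.4 kcal/mol in electronic energy above the complex of the two partners at M06-2X/def2-TZVP//B3LYP-D3(BJ)/def2-SVP in the gas phase. Concerning that height, the blind forecast of 38.0 kcal/mol for the barrier in electronic energy above the complex of the two partners at M06-2X/def2-TZVP//B3LYP-D3(BJ)/def2-SVP in the gas phase was 14.4 kcal/mol too low.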